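Start with which groups sit at the reacting atoms in this drawing: `O=c1o[cH:6][cH:3][cH:2][c:5]1C(F)(F)F.CS[C:1]#[CH:4]>>CS[C:1]1=[CH:4][C@H:6]2OC(=O)[C@:5]1(C(F)(F)F)[CH:2]=[CH:3]2`. As drawn, from left to right, this step is a Diels-Alder reaction of a 2-pyrone with an alkyne.

On the left stands the pyrone `O=c1o[cH:6][cH:3][cH:2][c:5]1C(F)(F)F`, a six-membered ring of five carbons and one oxygen, with a carbonyl group in the ring. C5 carries a trifluoromethyl group and is bonded to the carbonyl carbon. C6 carries one hydrogen and is bonded to the ring oxygen. C2 and C3 lie between them, each with one hydrogen. The partner is `CS[C:1]#[CH:4]`, a terminal alkyne: C1 carries a methylthio group through its sulfur, and C4 carries one hydrogen.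

On the right stands a single bridged bicyclic molecule, `CS[C:1]1=[CH:4][C@H:6]2OC(=O)[C@:5]1(C(F)(F)F)[CH:2]=[CH:3]2`. Two bonds are new on this side, C5-C1 and C6-C4, and none is gone. The new bond C5-C1 joins the carbon with the trifluoromethyl group to the carbon with the methylthio group, and C6-C4 joins two carbons that each carry one hydrogen. C5 and C6 are the two bridgeheads of the product, and three bridges of two atoms each link them: C1 and C4, C2 and C3, and the carbonyl carbon with the ring oxygen. Drawn with alternating double bonds, the pyrone has C5-C2 and C3-C6 as double bonds; each drops to a single bond, and C2-C3 rises to a double bond. C1-C4, the triple bond of the alkyne, is a double bond in the product.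

Electronic energies in the gas phase are used throughout; by reaction energy is meant the difference between the separate, relaxed molecules of the two sides; only the level of the energy changes: the geometries are those of B3LYP-D3(BJ)/def2-SVP. This step's reaction energy is -36.0 kcal/mol at B3LYP-D3(BJ)/def2-SVP and -37.3 kcal/mol at ωB97M-V/def2-TZVP: a shift of -1.3 kcal/mol. In this class, with 389 steps counted, the median shift is -2.1 kcal/mol and eight of ten fall between -3.2 kcal/mol and -1.2 kcal/mol; this step is among those counted and lies inside that span. On a further step of the class, its reaction energy at B3LYP-D3(BJ)/def2-SVP less 2.1 kcal/mol stands for the one at ωB97M-V/def2-TZVP, usually to within 1.1 kcal/mol, as far as that span reaches from the median; it is the shift's spread that the margin measures: how near either level comes to the true value is another matter. For this step the rule yields -36.0 kcal/mol less 2.1 kcal/mol, that is -38.1 kcal/mol, against -37.3 kcal/mol at ωB97M-V/def2-TZVP; the difference, 0.8 kcal/mol, is inside the margin.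

How often such an estimate holds was counted on some computed cases of the class; for further cases it may hold less often.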